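`CCC(=O)c1ccc([C:9]2=[CH:6][C:10](=[O:8])[C:1](=[O:7])[O:2]2)cc1`

Look for the bonds O2-C1 and C1-C10 in the reaction as drawn: `CCC(=O)c1ccc([C:9]2=[CH:6][C:10](=[O:8])[C:1](=[O:7])[O:2]2)cc1>>CCC(=O)c1ccc([C:9]([CH:6]=[C:10]=[O:8])=[O:2])cc1.[C-:1]#[O+:7]`. The step drawn here, read from left to right, is a loss of carbon monoxide from a furan-2,3-dione to an alpha-oxoketene.

What does the reactant look like? Its core is a five-membered ring of C9, C6, C10, C1 and O2. O2 is the one ring oxygen, bonded to both C1 and C9. C1 and C10 are neighbours, and each carries a carbonyl oxygen: O7 on C1, O8 on C10. C6 bears the one hydrogen of this ring, and C6-C9 is drawn as its carbon-carbon double bond. C9 carries the ring's one substituent, a benzene ring with a propanoyl group in the para position. No bond of that benzene ring or of that propanoyl group changes in this step.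

Which bonds break? O2-C1 breaks and C1-C10 breaks, and these are the two bonds that hold C1 in the five-membered ring. Is any bond made between atoms that were apart? None is: every other change is a change of bond order.

What do the two products contain? C1 and O7 are carbon monoxide, `[C-:1]#[O+:7]`, with C1-O7 drawn as a triple bond, a formal negative charge on C1 and a formal positive charge on O7. The open chain is the alpha-oxoketene `CCC(=O)c1ccc([C:9](=[O:2])[CH:6]=[C:10]=[O:8])cc1`. In it, O2-C9 rises to a double bond, C6-C9 drops to a single bond and C10-C6 rises to a double bond. C9 now bears O2 as a ketone oxygen, and C10 bears double bonds to both C6 and O8. C10-O8 is drawn as a double bond on both sides of the arrow.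

In this class one molecule passes through the saddle point; level, geometries and harmonic frequencies: B3LYP-D3(BJ)/def2-SVP, gas phase; both barriers count from the reactant at its lowest located minimum. The energy that vibrations keep at absolute zero, the zero-point energy, differs between starting point and saddle point: that difference is added. 28.3 kcal/mol in electronic energy, 25.5 kcal/mol with zero-point energy: a correction of -2.8 kcal/mol. Four in five of 313 counted reactions of the class show a correction from -3.0 kcal/mol to -2.5 kcal/mol, median -2.8 kcal/mol. Taking 2.8 kcal/mol off the electronic barrier of each of these reactions gave the one with zero-point energy to within 0.3 kcal/mol in at least four cases in five: the margin to keep. Here: 25.5 kcal/mol with the median correction, 25.5 kcal/mol by the calculation: 0.0 kcal/mol apart, inside the margin.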